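Bonds first, and here is the step: `[Au+:6]<-1(<-[P:2](C)(c2ccccc2)C)<-[C:4](#[C:5]1C)c1c(c(CS(=O)(c2n(ccc2)C)=[O:1])ccc1)[NH2:7]>>[Au:6]([C:4]1c2cccc(c2[NH2+:7][C:5]=1C)CS(=O)(c1n(ccc1)C)=[O:1])<-[P:2](C)(c1ccccc1)C`. As drawn, C5-N7 forms, and Au6-C5 breaks. What happens here is the closure of a five-membered ring by a neighbouring heteroatom on a gold-bound alkyne. Reading the drawing, Au6 holds the alkyne C4-C5 side-on, C4 sits on the aryl ring and C5 carries a methyl group. At the start Au6 carries dimethylphenylphosphine. The aryl carbon next to the one holding the amino group N7 bears a methylene, which leads to a sulfone with O1 on it and a methylated pyrrole on its far side. In the end form Au6 sits on C4 alone, and C4, C5, N7 and aryl carbons make up the new ring, with H7 still on N7. A neural network potential named OrbMol v2 gave both energies and geometries. The complex carries one positive charge overall, and no counterion was included.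

The forecaster saw the structures, the type of step, the method and a remark on the start, and no number. The forecaster pictured the metal holding the alkyne side-on and slipped toward C4, with the phosphine as a strong donor that tempered the gold as an acceptor yet stabilised the vinyl gold to come. It took N7 for a fair nucleophile, its lone pair partly shared with the ring, and judged the closure onto C5 geometrically awkward with the tether held nearly planar. From that it settled on a moderate barrier and a rather late saddle point, with Au6-C5 well stretched as gold slid onto C4. The product gained a strong carbon-nitrogen bond and an indole-like ring, it reasoned, but a charge localised on a tetrahedral ammonium nitrogen, with nothing around to help, largely offset that gain. It judged O1 the key helper, and reasoned that H7, turned more acidic as N7 became cationic, bonded to it strongly and lowered both saddle point and product somewhat. All told, the forecaster judged the step mildly exothermic.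

Now for what the calculation found, geometry first. C5-N7 is 2.38 Å at the saddle and 1.50 Å in the product form. On C5-N7 at the saddle the forecaster offered 1.98 Å, which is 0.40 Å too short. Au6-C5 moves from 2.27 Å in the reactant form to 2.68 Å at the saddle and to 3.06 Å in the product form. The guess for Au6-C5 in the transition state, 2.72 Å, ended up 0.04 Å too long. In the reactant form Au6-C4 is 2.32 Å, at the saddle point 2.12 Å, in the product form 2.06 Å. At the transition state the angle Au6-C4-C5 comes to 103°; it is 72° in the reactant form and 127° in the product form. At the saddle point the angle P2-Au6-C4 is 175°, in the product form 179°. Then the helper from the forecast, O1 and H7. In the reactant form H7···O1 is 2.0 Å, at the saddle point 2.0 Å, in the product form 1.8 Å. OrbMol v2 approximates ωB97M-V/def2-TZVPD; a small network trained at this level on similar steps corrected its electronic energies. C4-C5 is 1.23 Å in the reactant form, 1.25 Å in the transition structure and 1.34 Å in the product form. Counting starts at the starting form, in gas-phase electronic energy, save where noted. The step takes a climb of 17.7 kcal/mol in electronic energy to the saddle point. A single starting conformer underlies the barrier. The guess for the barrier in electronic energy, 16.0 kcal/mol, lay 1.7 kcal/mol too low. Next in my notes comes 17.4 kcal/mol as the free energy of activation at 298 K and one atmosphere (low modes after Grimme). The correction enters the electronic energy only, and the thermal terms are the potential's own. Zero-point energy is left out of the electronic energies. The step ends 10.0 kcal/mol below its start in electronic energy. The guess of -4.0 kcal/mol for end minus start in electronic energy turned out 6.0 kcal/mol too high. The energy ledger also carries a return barrier of 27.7 kcal/mol in electronic energy. In free energy at 298 K the end lies at -6.8 kcal/mol against the start.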